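`C[C:6]1([NH2:7])C[C:8]1=O.N=[C:2]=[CH2:5]>>[H]/N=[C:2](\[C:8](=O)C/[C:6](C)=[N:7]/[H])[CH3:5]`

Of the bonds that form or break in this drawing, which has come furthest at the transition state: the bond between nitrogen and hydrogen in the amino group, or the ring bond between the carbonyl carbon and the amine-bearing carbon?

As drawn, partner A is `C[C:6]1([NH2:7])C[C:8]1=O`, which bears H7, C6, N7 and C8, and partner B is `[CH2:5]=[C:2]=N`, which bears C2 and C5. The amine sits on a three-membered ring next to a ketone; the other molecule is a cumulated chain ending in a methylene group. C5-H7 forms, C8-C2 forms, N7-H7 breaks, C8-C6 breaks. In the calculation, where the path begins, the two partners lie side by side in one complex.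

In the order reactant end of the path, transition state, product end, the bonds that change have these Wiberg orders (IAO basis, at B3LYP-D3(BJ)/def2-SVP): C5-H7 0.01, 0.61, 0.94; C8-C2 0.00, 0.18, 0.95; N7-H7 0.90, 0.30, 0.00; C8-C6 0.93, 0.66, 0.01; C6-N7 1.03, 1.30, 1.93; C5-C2 1.80, 1.28, 1.02.

H7 is a hydrogen of the amino group and C2 is the middle carbon of the cumulated chain; of the bonds that form or break, N7-H7, which breaks, has come furthest at the transition state, 67% of its change in bond order, and C8-C2, which forms, least, 19%. The synchronicity at the transition state is 0.69: it is counted only over the bonds that form or break (C5-H7, C8-C2, N7-H7 and C8-C6), not over those that only change their order, and 1 would mean that all of them have gone through the same share of their change in bond order.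

Again reactant end, transition state, product end of the path: the named atoms' IAO charges, at B3LYP-D3(BJ)/def2-SVP, in e: H7 0.24, 0.19, 0.15; N7 -0.54, -0.55, -0.43; C6 0.07, 0.13, 0.20; C8 0.39, 0.28, 0.36; C2 0.23, 0.26, 0.16; C5 -0.46, -0.45, -0.40.

C8 is the carbonyl carbon of the three-membered ring, and on the way to the transition state C8 has become more negative by 0.11 e: the largest such shift among the named atoms. The cumulated chain with its methylene end C5 is counted whole: partner B as a whole bears a net charge of +0.12 e at the transition state: it has given up that much negative charge to the other partner.

The Wiberg orders of an atom's own changing bonds, summed at the reactant end of the path, then at the transition state, then at the product end: C8 (C8-C2 and C8-C6): 0.93, 0.84, 0.96, with a value at the transition state that is neither its lowest nor its highest by as much as 0.10.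

For the amino hydrogen H7 to reach the methylene carbon, the computed cost is a barrier of 56.9 kcal/mol in electronic energy above the separated molecules at ωB97M-V/def2-TZVP//B3LYP-D3(BJ)/def2-SVP in the gas phase.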